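Bonds to make and break, reading `CS[C:4](=[S:1])[O:7][c:5]1cccc(C(=O)N(C)C)c1>>CS[C:4]([S:1][c:5]1cccc(C(=O)N(C)C)c1)=[O:7]` from left to right: C5-S1 forms and C5-O7 breaks. As drawn, from left to right, this step is a 1,3 shift of an aryl group from oxygen to sulfur in O-aryl thiono compounds.

Left side first. The reactant is a dithiocarbonate with C4 as its central carbon. C4 has three neighbours: the sulfur of a methylthio group, S1 through a double bond, and O7 through a single bond. O7 is the link to the aromatic ring: it has two bonds, one to C4 and one to the ring carbon C5. S1 is terminal, bonded to C4 alone. The ring is a benzene ring with a dimethylamide group meta to C5, attached through the amide carbon. Both ring carbons next to C5 carry hydrogen.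

Right side. The product is an isomer of the reactant and also a dithiocarbonate, and here S1 is the link to the ring: it has two bonds, one to C4 and one to C5. O7 is terminal, bonded to C4 alone. The product's C4 has single bonds to two sulfur atoms and a double bond to O7. Both molecules are neutral as drawn. C4-S1 drops to a single bond, and O7-C4 rises to a double bond.

One set of geometries, optimised at B3LYP-D3(BJ)/def2-SVP, serves both levels; the comparison is of electronic energies in the gas phase; a reaction energy is the difference between the reactant and the product, each at its lowest located minimum. This step's reaction energy is -13.3 kcal/mol at B3LYP-D3(BJ)/def2-SVP and -14.6 kcal/mol at ωB97M-V/def2-TZVP, a shift of -1.3 kcal/mol. Within the class, over 253 counted steps, shifts run from -1.9 kcal/mol to -1.0 kcal/mol in eight cases of ten, with a median of -1.4 kcal/mol; among those counted, this step lies inside that span. For a further step of this class, the estimate of the reaction energy at ωB97M-V/def2-TZVP is the value at B3LYP-D3(BJ)/def2-SVP less 1.4 kcal/mol; 0.5 kcal/mol is the margin, as far as that span reaches from the median; the margin tells how well the one level can stand in for the other in this class, not how accurate either is. On this step: -13.3 kcal/mol less 1.4 kcal/mol gives -14.7 kcal/mol, where ωB97M-V/def2-TZVP gives -14.6 kcal/mol; the two values lie 0.1 kcal/mol apart, inside the margin; without the median shift the two values lie 1.3 kcal/mol apart.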